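Student: Which bonds change in this step, and how high is its barrier?

Tutor: Begin with the groups at the reacting atoms in `C[C:8](=[S:9])[O:1][c:6]1ccc(C=O)cc1>>C[C:8]([S:9][c:6]1ccc(C=O)cc1)=[O:1]`. As drawn, from left to right, this step is a 1,3 shift of an aryl group from oxygen to sulfur in O-aryl thiono compounds. The reactant is a thiono ester of acetic acid. C8 carries a methyl group, a double bond to S9 and a single bond to O1. O1 links this carbon to the aromatic part: its second bond goes to C6, a carbon of a benzene ring. C6 carries no hydrogen, and the carbon opposite it in the ring bears a formyl group. S9 is bonded to C8 alone. O1, C8 and S9 make a three-atom chain, with C6 attached at the O1 end on the left of the arrow and at the S9 end on the right. C6-O1 breaks and C6-S9 forms. O1-C8 rises to a double bond, and C8-S9 drops to a single bond. What is new in the product, a thiol ester, is the sulfur link between the ring and C8, with O1 as a carbonyl oxygen on C8.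

B3LYP-D3(BJ)/def2-SVP for energies, geometries and harmonic frequencies alike, an ideal gas at 298.15 K and 1 atm; in this class one molecule passes through the saddle point, and barriers count from the reactant at its lowest located minimum. To reach a free energy of activation the electronic barrier is corrected for zero-point energy, for thermal enthalpy and, through minus the temperature times its change, for entropy. -1.6 kcal/mol: that is the correction of this step, whose barrier is 39.3 kcal/mol in electronic energy and 37.7 kcal/mol in free energy. The class is counted over 253 steps: their median correction is -1.1 kcal/mol, and four in five of them fall between -1.8 kcal/mol and -0.4 kcal/mol; the step told here lies inside that range. With 1.1 kcal/mol taken off, the electronic barrier met the barrier in free energy within 0.7 kcal/mol in at least four of five counted steps; the same serves for a further step of the class. Here: 39.3 kcal/mol less 1.1 kcal/mol leaves 38.2 kcal/mol, against 37.7 kcal/mol computed: 0.5 kcal/mol apart, inside the margin.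

How often such an estimate holds was counted on some computed cases of the class; for further cases it may hold less often.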